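I start with what the forecaster had in front of it. It saw the structures, the bonds that change, the level and the medium. It saw no energy, no length and no bond order from the calculation. The step as drawn is `C[C:9](=[O:1])[C@H:8](C(F)F)[SiH:2](C)C>>C/[C:9]([O:1][SiH:2](C)C)=[CH:8]/C(F)F`.

The step drawn here, read from left to right, is a 1,3-shift of a silyl group from carbon to oxygen.

I read the drawing. C8 carries Si2, a hydrogen and the difluoromethyl group. C9 carries a methyl group and O1. Si2 carries two methyl groups and a hydrogen. Si2-C8 breaks and Si2-O1 forms. C8-C9 rises to a double bond. C9-O1 drops to a single bond. All of this happens inside one molecule, with no outside partner. That much is fixed by the structures.

Now the forecaster's reasoning. The forecaster pictured silicon sitting roughly midway between C8 and O1 at the saddle point. It expected silicon to approach five-coordination there. The forecaster reasoned that the much greater strength of the silicon-oxygen bond would make the step strongly downhill. The forecaster thought the need to bend silicon toward oxygen would cost energy. It expected the difluoromethyl group to stabilise the negative charge building on C8 as silicon left, and that should lower the barrier. The forecaster thought the hydrogen on silicon would make silicon more willing to expand its coordination. The forecaster guessed one value for the barrier and one length for each of Si2-C8 and Si2-O1. It expected a central transition state despite the downhill drive.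

I commit to that list and take it item by item. Energies come next. What follows is enthalpy at ωB97X-D/def2-TZVP on geometries from B3LYP-D3(BJ)/def2-SVP in the gas phase wherever nothing else is named, with each barrier counted from the reactant at its lowest located minimum. I take the two ends of the step first. Between them lies a reaction energy in enthalpy between the separate, relaxed molecules of the two sides at ωB97X-D/def2-TZVP//B3LYP-D3(BJ)/def2-SVP in the gas phase that comes to -7.8 kcal/mol. Between the two ends the path runs in one stage.

Now the climb. For this step the calculation gives a barrier in enthalpy above the reactant at its lowest located minimum at ωB97X-D/def2-TZVP//B3LYP-D3(BJ)/def2-SVP in the gas phase that comes to 36.2 kcal/mol. The blind forecast of 27.0 kcal/mol for the barrier in enthalpy above the reactant at its lowest located minimum at ωB97X-D/def2-TZVP//B3LYP-D3(BJ)/def2-SVP in the gas phase came out 9.2 kcal/mol too low.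

Next I go to the geometry, one bond at a time. I begin on the carbon side. The breaking bond starts with Si2-C8 measuring 1.94 Å at the reactant end of the path. The saddle point then has Si2-C8 measuring 2.37 Å at the transition state. The forecast of 2.30 Å for Si2-C8 came out 0.07 Å too short, which counts as a hit.

I move to the oxygen side. The path closes with Si2-O1 measuring 1.70 Å at the product end of the path. Back at the saddle point, the optimised structure has Si2-O1 measuring 1.97 Å at the transition state. The forecast of 2.00 Å for Si2-O1 came out 0.03 Å too long, which counts as a hit.

Lengths alone leave one item open, so I need a scale for the bonds. Charges are IAO charges and bond orders are Wiberg bond orders in the IAO basis, at B3LYP-D3(BJ)/def2-SVP. How far have they come? The migrating silicon carries an Si2-O1 bond order of 0.42 at the transition state and an Si2-C8 bond order of 0.36. Around C9 the same structure has a C8-C9 bond order of 1.26 and a C9-O1 bond order of 1.44. Si2-O1 has covered 56% of the way to its product bond order. Likewise, Si2-C8 has covered 55% of the way to its product bond order. At the transition state, Si2-O1 and Si2-C8 are about equally far along. The calculation also yields a synchronicity of 1.00 at the transition state. On average the two forming and breaking bonds stand at 56% of their change in bond order at the transition state. The blind forecast that the transition state would be central holds: the saddle point is central.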